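What does this step join, and how far apart do its two reaction energies lie?

Begin with the drawing, `C/[N+:6]([CH2-:8])=[CH:1]/[C:4](C)=O.C[Se][CH:2]=[CH2:7]>>C[Se][C@H:2]1[C@@H:1]([C:4](C)=O)[N:6](C)[CH2:8][CH2:7]1`, and with the groups at the reacting atoms. As drawn, from left to right, this step is a 1,3-dipolar cycloaddition of an azomethine ylide to an alkene. In the ylide, `[CH2-:8]/[N+:6](C)=[CH:1]\[C:4](C)=O`, C1 carries an acetyl group, whose carbonyl carbon is C4, and one hydrogen. C8, at the other end of the ylide, is a methylene carbon with a formal negative charge, and the middle atom N6 bears a methyl group and the formal positive charge. The alkene, `[CH2:7]=[CH:2][Se]C`, has a methylseleno group on C2, and C7 is its unsubstituted methylene end.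

On the other side stands one neutral molecule, the pyrrolidine `C[Se][C@@H:2]1[CH2:7][CH2:8][N:6](C)[C@@H:1]1[C:4](C)=O`, with a five-membered ring of N6, C1, C2, C7 and C8. Two bonds form: C1-C2 joins the carbon with the acetyl group to the carbon with the methylseleno group, and C8-C7 joins the two methylene ends. The C2-C7 double bond drops to a single bond. The carbon-nitrogen double bond of the ylide appears as a single bond on the product side, and the formal charges on N6 and C8 are gone there. C1 and C2 are stereocentres in the product as drawn.

In this class two molecules become one; geometries, harmonic frequencies and energies are all computed at B3LYP-D3(BJ)/def2-SVP in the gas phase; each reaction energy is the difference between the separate, relaxed molecules of the two sides: what the product side has, less what the reactant side has. A correction of +4.6 kcal/mol leads from this step's reaction energy of -51.4 kcal/mol in electronic energy to -46.8 kcal/mol with zero-point energy. Every vibration keeps some energy even at absolute zero, its zero-point energy; two molecules end as one, so free motion has turned into further vibrations, and the product side holds more zero-point energy. Over 22,029 computed steps of every class in which two molecules become one (up to 28 non-hydrogen atoms), the median correction is +4.5 kcal/mol, four in five from +3.4 kcal/mol to +5.6 kcal/mol; where no class is known, add 4.5 kcal/mol to the electronic reaction energy and keep a margin of 1.1 kcal/mol. That margin comes from the classes counted, most of them cycloadditions, and holds less often outside them. +5.2 kcal/mol is the median correction of 449 counted steps of this one class; four in five of them lie from +4.6 kcal/mol to +6.3 kcal/mol; this step's own correction lies at the lower end of that range. For a further step of the class: add 5.2 kcal/mol to its electronic reaction energy to obtain the one with zero-point energy; margin 1.1 kcal/mol, that range's farthest reach from its median; neither margin says how accurate a reaction energy is at this level: each measures the spread of the correction. Worked on this step, the rule by the count of molecules gives -46.9 kcal/mol; computed: -46.8 kcal/mol; 0.1 kcal/mol apart, inside the count's margin of 1.1 kcal/mol. With the class known, -51.4 kcal/mol plus 5.2 kcal/mol comes to -46.2 kcal/mol, which leaves 0.6 kcal/mol to the computed -46.8 kcal/mol, inside the class's margin of 1.1 kcal/mol; of the two the rule by the count of molecules lands nearer.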